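Start with what the drawing commits to: `CCC(=O)C(C)(C)[C:6]#[CH:1].C[S:9][OH:4]>>CCC(=O)C(C)(C)/[CH:6]=[CH:1]/[S@:9](C)=[O:4]`. C1 is the terminal carbon of the triple bond and carries one hydrogen. C6, its neighbour, carries no hydrogen; it is joined to a carbon bearing two methyl groups, and that carbon also bears a ketone carbonyl with an ethyl group on it. The partner has a methyl group on S9, and S9 is joined to O4, which carries H4. As drawn, from left to right, this step is a syn addition of a sulfenic acid to an alkyne over five centres, giving the vinyl sulfoxide.

On the right of the arrow the former H4 sits on C6, S9 sits on C1, and O4 remains on S9 alone, drawn with a double bond to it. So C6-H4 and C1-S9 are new bonds, O4-H4 breaks, and C6-C1 goes from drawn triple to drawn double. The methyl group stays on S9 on both sides of the arrow, and the ketone carbonyl is drawn alike on both sides. H4 has to leave O4 and reach C6; S9 has to reach C1. A drawing shows the two ends and nothing between them.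

From here on every claim rests on the calculation. The level here is B3LYP-D3(BJ)/def2-SVP in the gas phase and the kind of energy electronic energy, save where another is named; a barrier is measured from the complex of the two partners. By bond order is meant the Wiberg bond order in the IAO basis, by charge the IAO charge.

Where do H4 and S9 actually stand partway up the climb? The point at 24% of the stretch of the path in which the bonds change has an electronic energy at B3LYP-D3(BJ)/def2-SVP in the gas phase of 14.3 kcal/mol above the complex of the two partners, with 1.77 Å for C6-H4 (bond order 0.12), 2.59 Å for C1-S9 (0.16), 1.01 Å for O4-H4 (0.74).

Which point of the stretch carries the transition state? The transition state comes at 45% of the stretch of the path in which the bonds change. How high is it? The climb comes out as a 19.0 kcal/mol barrier above the complex of the two partners, in electronic energy at B3LYP-D3(BJ)/def2-SVP in the gas phase, beside a 21.9 kcal/mol barrier above the complex of the two partners, in electronic energy at ωB97M-V/def2-TZVP//B3LYP-D3(BJ)/def2-SVP in the gas phase.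

How far have the three forming and breaking bonds come at that point? Early or late is judged here by the bond orders: on average the three forming and breaking bonds have come 41% of their way at the transition state (early under 40%, late over 60%), which makes it central; the place on the way, in per cent of the stretch, is a second measure.

H4 is the atom to distrust: does O4-H4 give way ahead of the arrival at C6, or the other way round, at the transition state itself? At the transition state, O4-H4 and C6-H4 are about equally far along. And along the whole path, do those two bonds part company? Along the path O4-H4 and C6-H4 change together.

By which point of the stretch has each of the three bonds made its midway change? C6-H4 has made half of its change by 47% of the stretch of the path in which the bonds change, O4-H4 has made half of its change by 47% of that stretch, and C1-S9 has made half of its change by 46% of that stretch.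

What is left of O4-H4 further along, and how short has C1-S9 become? The point at 75% of the stretch of the path in which the bonds change has an electronic energy at B3LYP-D3(BJ)/def2-SVP in the gas phase of 0.9 kcal/mol above the complex of the two partners, with 1.11 Å for C6-H4 (bond order 0.82), 2.05 Å for C1-S9 (0.74), 1.72 Å for O4-H4 (0.10). The point at 75% of that stretch is not the path's end: its energy stands 16.1 kcal/mol above the minimum at the product end of the path. The path as a whole comes out with a -15.2 kcal/mol reaction energy between the minima at the two ends of the path, in electronic energy at B3LYP-D3(BJ)/def2-SVP in the gas phase. The def2-SVP basis is too small for the bonds of oxidised sulfur. B3LYP-D3(BJ)/def2-SVP puts this step's reaction energy too high: on the same geometries ωB97M-V/def2-TZVP gives -23.9 kcal/mol.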